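`COC(=O)[C:3]1=[C:9](C(OC)OC)[C@@H:8]2O[C@H:1]1[CH:5]=[CH:7]2`

On the left of this step, the ester group sits on C3 and the dimethoxymethyl group on C9 in `COC(=O)[C:3]1=[C:9](C(OC)OC)[C@@H:8]2O[C@H:1]1[CH:5]=[CH:7]2`, and each of these two carbons is bonded to one of the reacting bridgehead atoms: C3 to C1, C9 to C8. The right side holds `COC(=O)[c:3]1[c:9](C(OC)OC)[cH:8]o[cH:1]1` and `[CH:7]#[CH:5]`. As drawn, from left to right, this step is a retro-Diels-Alder loss of an alkyne from a 7-oxanorbornadiene to a furan.

The reactant is a bicyclic molecule whose bridgehead carbons, C1 and C8, each carry one hydrogen. Three bridges run between them: a single oxygen atom, the pair C3 and C9 joined by a double bond, and the pair C5 and C7 joined by a second double bond. C5 and C7 each carry one hydrogen and no other substituent. Two bonds break, C8-C7 and C1-C5, and no bond forms between atoms that are unbonded on the left. These two breaks free the C5 and C7 bridge from the bridgeheads, and that bridge becomes ethyne, a molecule of two carbons and two hydrogens, in which C5-C7 is a triple bond. The furan is a five-membered ring of four carbons and one oxygen. C1 and C8 become its two carbons bonded to the oxygen, while C3 and C9 are its two adjacent carbons with no bond to oxygen. In the furan, drawn with alternating bonds, C8-C9 and C3-C1 gain double-bond character, and C9-C3 drops to a single bond.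

The energies are electronic, in the gas phase; one set of geometries, optimised at B3LYP-D3(BJ)/def2-SVP, serves both levels; by reaction energy is meant the difference between the separate, relaxed molecules of the two sides. From M06-2X/def2-TZVP to ωB97M-V/def2-TZVP this step's reaction energy goes from 13.1 kcal/mol to 17.6 kcal/mol; the shift is +4.5 kcal/mol. Among the 242 steps counted for this class, the same change of level shifts the reaction energy by +4.5 kcal/mol in the median, by +3.7 kcal/mol to +5.5 kcal/mol in eight of ten; this step, one of those counted, lies inside that span. With a further step of this class in hand, the reaction energy at ωB97M-V/def2-TZVP is estimated as the one at M06-2X/def2-TZVP plus 4.5 kcal/mol, allowing 1.0 kcal/mol, as far as that span reaches from the median; it is the shift's spread that the margin measures: how near either level comes to the true value is another matter. Worked on this step, 13.1 kcal/mol plus 4.5 kcal/mol makes 17.6 kcal/mol: the value at ωB97M-V/def2-TZVP, to the tenth.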